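Two bonds have to be made in `CC[C:3](C)=[N+:4]=[N-:5].C[CH:7]=[CH2:6]>>CC[C@:3]1(C)[N:4]=[N:5][CH2:6][C@@H:7]1C`: C3-C7 and N5-C6. No drawn bond breaks: C3-N4 drops to a single bond, and C7-C6 drops to a single bond.

The first reactant is a diazo compound, `CC[C:3](C)=[N+:4]=[N-:5]`. Its carbon C3 carries a methyl group and an ethyl group and is drawn with a double bond to N4, the central nitrogen, which bears a formal positive charge. N5, the terminal nitrogen, bears a formal negative charge and is drawn with a double bond to N4. The second reactant is propene, `[CH2:6]=[CH:7]C`, whose double bond joins C7, the carbon bearing the methyl group, to C6, the methylene end.

The drawing fixes which ends meet: the carbon end of the diazo unit, C3, bonds to the methyl-bearing C7, and the nitrogen end, N5, bonds to the methylene carbon C6. No hydrogen changes its atom: C6 keeps two and C7 keeps one.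

Read along the product `CC[C@:3]1(C)[N:4]=[N:5][CH2:6][C@@H:7]1C`, the ring runs from C3 through N4, N5, C6 and C7 and back to C3. N4 and N5 are joined there by a double bond, and the product carries no formal charges. C3 now has four different neighbours: the methyl group, the ethyl group, N4 and C7. C7 has the methyl group, a hydrogen, C3 and C6, so both carbons are stereocentres, and the drawing gives a configuration at each.

At the saddle point the reacting atoms C3, N4, N5, C6 and C7 form a ring of five atoms. How high is the barrier to that saddle point?

Energies are electronic, at B3LYP-D3(BJ)/def2-SVP; the barrier is counted from the complex of the two partners; each number in a solvent rests on single points at the gas-phase geometries and is set against the gas phase; 0.5 kcal/mol or less counts as about the same.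

For this step the calculation finds a barrier of 16.0 kcal/mol in the gas phase.

With the conductor-like model, acetonitrile raises the barrier by 0.1 kcal/mol; toluene leaves it unchanged to the tenth of a kcal/mol: both count as about the same as in the gas phase.

With SMD, acetonitrile raises the barrier by 0.1 kcal/mol; toluene raises it by 0.2 kcal/mol: both count as about the same as in the gas phase.

For each solvent the two continuum models, the conductor-like one and SMD, give barriers within 0.5 kcal/mol of each other.

Charges are IAO charges.

The labelled atoms are the diazo carbon C3, the two nitrogens N4 and N5, and the alkene carbons C6 and C7; at them C3-C7 and N5-C6 form, C3-N4 drops to a single bond, as does C7-C6, and N4-N5 is drawn double on both sides.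

The labelled atoms bear 0.19 e less charge, whatever its sign, at the transition state than at the reactant end of the path.

In every 100 steps computed alike whose labelled atoms bear over 0.10 e less charge, signs aside, at the transition state, acetonitrile in the conductor-like model lowers the barrier in 31, raises it in 33 and leaves it about the same in 36: this step belongs to the 36 with about the same barrier; in SMD acetonitrile leaves this step's barrier about the same.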